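`CS[C@@]1(C)C[C@H:4]2[CH:8]=[N:6][C@:1]1(C)[N:2]=[N:9]2`

Six bonds to keep track of, C1-N2, N9-C4, C1-N6, N2-N9, C4-C8 and C8-N6, in this step: `CS[C@@]1(C)C[C@H:4]2[CH:8]=[N:6][C@:1]1(C)[N:2]=[N:9]2>>CS[C@@]1(C)C[CH:4]=[CH:8][N:6]=[C:1]1C.[N:9]#[N:2]`. The step drawn here, read from left to right, is a retro-Diels-Alder loss of dinitrogen from the bicyclic adduct of an azine and an alkene.

Reactant first, `CS[C@@]1(C)C[C@H:4]2[CH:8]=[N:6][C@:1]1(C)[N:2]=[N:9]2`. It's a bicycle with C1 and C4 as the bridgeheads, and three two-atom bridges run between them. Bridge one is N2 and N9, joined by a double bond, with N2 on C1 and N9 on C4. Bridge two is C8 and N6, also joined by a double bond, with C8 on C4 and N6 on C1. Bridge three is all carbon: a methylene on C4 and a quaternary carbon on C1. Any two bridges plus the bridgeheads make a six-membered ring, which gives three such rings in the drawing.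

Substituents, as drawn: C1 carries a methyl group and no hydrogen. C4 and C8 carry one hydrogen each. N6 carries no hydrogen. The quaternary carbon carries a methyl group and a methylthio group, and neither group is involved in any bond change. C1, C4 and the quaternary carbon are all drawn as stereocentres.

The changes: C1-N2 breaks and N9-C4 breaks, and these are the two bonds holding the nitrogen bridge in the bicycle. N2-N9 rises to a triple bond, and that unit leaves as `N#N`. In the remaining skeleton, C1-N6 rises to a double bond, C8-N6 drops to a single bond and C4-C8 rises to a double bond. No pair of atoms that starts unbonded ends up bonded.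

What's new in `CS[C@@]1(C)C[CH:4]=[CH:8][N:6]=[C:1]1C`: a single six-membered ring with one nitrogen and two double bonds, one between C1 and N6 and one between C4 and C8, with the quaternary carbon as its one remaining stereocentre.

Counted from the reactant at its lowest located minimum; in this class one molecule passes through the saddle point; all at B3LYP-D3(BJ)/def2-SVP, geometries and harmonic frequencies too, as an ideal gas at 298.15 K and 1 atm. Added here are the changes in zero-point energy and thermal enthalpy and the entropy term, which is minus the temperature times the change in entropy. The barrier goes from 5.7 kcal/mol in electronic energy to 3.8 kcal/mol in free energy: by -1.9 kcal/mol. One molecule keeps its translation and nearly all its rotation: the entropy term alone comes to -0.4 kcal/mol. Over 214 counted reactions of the class: a median of -2.2 kcal/mol, -2.4 kcal/mol to -1.9 kcal/mol for four in five; here it lies at the upper end of that range. A margin of 0.3 kcal/mol around the electronic barrier less 2.2 kcal/mol took in at least four in five of these reactions: keep it for a further reaction. What the median correction gives here, 3.5 kcal/mol, misses the computed 3.8 kcal/mol by 0.3 kcal/mol: inside the margin.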